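I start from the reaction as drawn: `COC(=O)c1ccc([C@H:3]2[CH:7]=[CH:8][CH2:2][O:4][S@@:9]2=O)cc1>>COC(=O)c1ccc(/[CH:3]=[CH:7]\[CH:8]=[CH2:2])cc1.O=[S:9]=[O:4]`. Two bonds have to go: C3-S9 breaks and C2-O4 breaks. No new pair of atoms joins up, yet the bonds that stay change as well. C3-C7 rises to a double bond. C8-C2 rises to a double bond. C7-C8 drops to a single bond. O4-S9 rises to a double bond. The ring I am opening has six atoms: C3, C7, C8, C2, O4 and S9. C3 carries the benzene ring with its ester group, and S9 carries a further oxygen outside the ring. What comes out is the diene `C=C/C=C\c1ccc(C(=O)OC)cc1` and sulfur dioxide, `O=S=O`.

As drawn, from left to right, this step is a retro-hetero-Diels-Alder loss of sulfur dioxide from a sultine to a diene.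

Now my questions. How high is the barrier? Which barrier do I mean, when one saddle point can be quoted in several ways? What does each kind of energy make of it? What do other levels make of it on the same geometries? What does a continuum around the molecule do to it?

I need a convention. The level is ωB97M-V/def2-TZVP//B3LYP-D3(BJ)/def2-SVP in the gas phase and the energies are given in electronic energy, unless something else is named; a barrier is counted from the reactant at its lowest located minimum. I fix my reference here: the saddle point sits at a barrier of 28.5 kcal/mol in electronic energy above the reactant at its lowest located minimum at ωB97M-V/def2-TZVP//B3LYP-D3(BJ)/def2-SVP in the gas phase.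

I walk through the kinds of energy, one term at a time. Zero-point energy is the vibrational energy that a molecule keeps even in its vibrational ground state. With that term in, I get a barrier of 26.8 kcal/mol in electronic energy with zero-point energy above the reactant at its lowest located minimum at ωB97M-V/def2-TZVP//B3LYP-D3(BJ)/def2-SVP in the gas phase. Enthalpy comes next, and I write down a barrier of 26.9 kcal/mol in enthalpy above the reactant at its lowest located minimum at ωB97M-V/def2-TZVP//B3LYP-D3(BJ)/def2-SVP in the gas phase. Then I take a barrier of 27.1 kcal/mol in free energy (harmonic, 1 atm) above the reactant at its lowest located minimum at ωB97M-V/def2-TZVP//B3LYP-D3(BJ)/def2-SVP in the gas phase. The standard state is my next switch, and I note a barrier of 27.1 kcal/mol in free energy (harmonic, 1 M) above the reactant at its lowest located minimum at ωB97M-V/def2-TZVP//B3LYP-D3(BJ)/def2-SVP in the gas phase. Now the low modes get their own treatment, and I read a barrier of 26.8 kcal/mol in free energy (low modes after Grimme, 1 atm) above the reactant at its lowest located minimum at ωB97M-V/def2-TZVP//B3LYP-D3(BJ)/def2-SVP in the gas phase. I switch the standard state once more and arrive at a barrier of 26.8 kcal/mol in free energy (low modes after Grimme, 1 M) above the reactant at its lowest located minimum at ωB97M-V/def2-TZVP//B3LYP-D3(BJ)/def2-SVP in the gas phase.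

I do one check on the geometry's own level. Going from electronic energy to free energy (low modes after Grimme, 1 atm) at B3LYP-D3(BJ)/def2-SVP in the gas phase lowers the barrier, counted from the reactant at its lowest located minimum, by 1.7 kcal/mol.

Next I hold the structures still and swap the method. With the saddle point and the minima on both sides kept as optimised at B3LYP-D3(BJ)/def2-SVP, the barrier in electronic energy above the reactant at its lowest located minimum in the gas phase comes to 22.4 kcal/mol at B3LYP-D3(BJ)/def2-SVP, 28.1 kcal/mol at PBE0-D3(BJ)/def2-SVP, 24.4 kcal/mol at PBE0-D3(BJ)/def2-TZVP, 31.0 kcal/mol at ωB97X-D/def2-SVP and 28.5 kcal/mol at ωB97M-V/def2-TZVP. I take each against the geometry's own level, one at a time. To begin, set against B3LYP-D3(BJ)/def2-SVP, PBE0-D3(BJ)/def2-SVP//B3LYP-D3(BJ)/def2-SVP raises the barrier, counted from the reactant at its lowest located minimum, by 5.7 kcal/mol, both in electronic energy in the gas phase. Next, set against B3LYP-D3(BJ)/def2-SVP, PBE0-D3(BJ)/def2-TZVP//B3LYP-D3(BJ)/def2-SVP raises the barrier, counted from the reactant at its lowest located minimum, by 2.0 kcal/mol, both in electronic energy in the gas phase. Then, set against B3LYP-D3(BJ)/def2-SVP, ωB97X-D/def2-SVP//B3LYP-D3(BJ)/def2-SVP raises the barrier, counted from the reactant at its lowest located minimum, by 8.6 kcal/mol, both in electronic energy in the gas phase.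

The medium is my last switch. I keep the method and change the surroundings. Going from the gas phase to a conductor-like polarizable continuum model of acetonitrile at B3LYP-D3(BJ)/def2-SVP, in electronic energy, moves the barrier, counted from the reactant at its lowest located minimum, by 0.2 kcal/mol, which counts as about the same. Likewise, going from the gas phase to the SMD (solvation model based on density) continuum model of acetonitrile at B3LYP-D3(BJ)/def2-SVP, in electronic energy, moves the barrier, counted from the reactant at its lowest located minimum, by 0.3 kcal/mol, which counts as about the same. For the other solvent, going from the gas phase to a conductor-like polarizable continuum model of toluene at B3LYP-D3(BJ)/def2-SVP, in electronic energy, moves the barrier, counted from the reactant at its lowest located minimum, by 0.1 kcal/mol, which counts as about the same. And going from the gas phase to the SMD (solvation model based on density) continuum model of toluene at B3LYP-D3(BJ)/def2-SVP, in electronic energy, moves the barrier, counted from the reactant at its lowest located minimum, by 0.2 kcal/mol, which counts as about the same.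

Where does the step lead? I note a reaction energy in electronic energy between the minima at the two ends of the path at B3LYP-D3(BJ)/def2-SVP in the gas phase that comes to 9.7 kcal/mol. I close on a reaction energy in electronic energy between the minima at the two ends of the path at ωB97M-V/def2-TZVP//B3LYP-D3(BJ)/def2-SVP in the gas phase that comes to 8.0 kcal/mol.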